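Which groups sit on the reacting atoms in `C=C[C:6]#[N+:1][O-:2].O=C1CCC[CH:8]=[C:9]1F>>C=C[C:6]1=[N:1][O:2][C@@:9]2(F)C(=O)CCC[C@@H:8]12`? The first partner, `C=C[C:6]#[N+:1][O-:2]`, is a nitrile oxide. Its carbon C6 carries a vinyl group and is joined by a triple bond to N1, which bears a formal positive charge, and N1 is joined to O2, which bears a formal negative charge. The second partner, `O=C1CCC[CH:8]=[C:9]1F`, is a ketone built on a six-membered ring. The ring's double bond joins C8 and C9. C9 carries the fluorine and stands next to the carbonyl carbon, while C8 carries a hydrogen and stands next to a ring methylene.

Which atoms of the two partners meet? The right-hand side of the reaction has C6 bonded to C8 and O2 bonded to C9. So two bonds form in this step: C6-C8 forms and O2-C9 forms. The chain of C6, N1 and O2 thus attaches by both of its ends to the two alkene carbons of the ring.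

What becomes of the multiple bonds? C6-N1 drops to a double bond, and C8-C9 drops to a single bond. The formal charges on N1 and O2 are gone from the drawn product, and N1 and O2 remain bonded to each other.

What does the product look like? In `C=C[C:6]1=[N:1][O:2][C@@:9]2(F)C(=O)CCC[C@@H:8]12` a new five-membered ring runs through C6, N1, O2, C9 and C8, and it shares the atoms C8 and C9 with the six-membered ring. The fluorine stays on C9, which now has bonds to O2, the fluorine, the carbonyl carbon and C8. The hydrogen stays on C8, and the vinyl group stays on C6. The ketone is untouched.

How high is the barrier on the way there? At the transition state the reacting atoms form a ring of five atoms.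

Each number in a solvent rests on single points at the gas-phase geometries, in electronic energy at B3LYP-D3(BJ)/def2-SVP, and is set against the gas phase; the barrier is counted from the complex of the two partners; up to 0.5 kcal/mol counts as about the same. The calculation gives this step a barrier of 20.0 kcal/mol in the gas phase.

With the conductor-like model, acetonitrile lowers the barrier by 3.2 kcal/mol; toluene lowers it by 1.5 kcal/mol. With SMD, acetonitrile lowers the barrier by 3.0 kcal/mol; toluene lowers it by 0.7 kcal/mol. For toluene SMD leaves the barrier 0.8 kcal/mol above the conductor-like model's, the larger of the two gaps between the models.

The charges are IAO charges. The labelled atoms are C6, N1 and O2 of the nitrile oxide and C8 and C9 of the ring, and at them C6-C8 and O2-C9 form, C6-N1 drops to a double bond and C8-C9 drops to a single bond. At the transition state the labelled atoms bear about as much charge, signs aside, as at the reactant end of the path. Take 100 steps computed alike whose labelled atoms bear about as much charge, signs aside, at the transition state: acetonitrile in the conductor-like model lowers the barrier in 51 of them, leaves it about the same in 33 and raises it in 16; this step is among the 51 with the lower barrier; in SMD acetonitrile lowers this step's barrier.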